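The step as drawn is `CO[C:9](=[CH2:8])[O:3][CH2:1][C:4]#[C:5]COC(C)=O>>CO[C:9]([CH2:8][C:5](COC(C)=O)=[C:4]=[CH2:1])=[O:3]`. On the left, C9 carries a methoxy group, O3 and the terminal methylene C8, which is joined to it by a double bond. O3 leads to the methylene C1, C1 is joined to the alkyne carbon C4, and the other alkyne carbon, C5, carries an acetoxymethyl group.

The drawing also shows what has to change. C8-C5 forms and O3-C1 breaks. C9-O3 rises to a double bond, which gives a methyl ester, and C8-C9 drops to a single bond. C1-C4 rises to a double bond and the triple bond C4-C5 drops to a double bond, which leaves an allene over C1, C4 and C5. At the transition state the reacting atoms form a ring of six atoms. The step drawn here, read from left to right, is a propargyl Claisen-type [3,3]-sigmatropic rearrangement to an allene.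

From the structures one would expect two opposing pulls on the climb. The forecaster reasoned that the methoxy group on C9 should ease the step by polarising the forming bond. It thought that the alkyne should resist, since the straight triple bond would have to bend on the way up. For the end point the forecaster reasoned that an ester carbonyl and a new carbon-carbon single bond should outweigh the double bond and the carbon-oxygen single bond given up. It expected the new allene to give back part of that gain.

How high is the climb? To put a number on it, unless the sentence names something else, read every energy as electronic energy at ωB97M-V/def2-TZVP on geometries from B3LYP-D3(BJ)/def2-SVP in the gas phase and every barrier as measured from the reactant at its lowest located minimum. The calculation places the saddle point at a barrier of 23.6 kcal/mol in electronic energy above the reactant at its lowest located minimum at ωB97M-V/def2-TZVP//B3LYP-D3(BJ)/def2-SVP in the gas phase. The blind forecast of 25.0 kcal/mol for the barrier in electronic energy above the reactant at its lowest located minimum at ωB97M-V/def2-TZVP//B3LYP-D3(BJ)/def2-SVP in the gas phase proved 1.4 kcal/mol too high, which counts as a hit.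

The minimum at the reactant end of the path is a second starting point, and from it the count comes to a barrier of 23.6 kcal/mol in electronic energy above the minimum at the reactant end of the path at ωB97M-V/def2-TZVP//B3LYP-D3(BJ)/def2-SVP in the gas phase.

Next comes the level of theory. Level after level on the same structures (the saddle point and the minima on both sides, from B3LYP-D3(BJ)/def2-SVP), the barrier in electronic energy above the reactant at its lowest located minimum in the gas phase reads 18.4 kcal/mol at B3LYP-D3(BJ)/def2-SVP, 16.4 kcal/mol at B3LYP-D3(BJ)/6-31G(d), 19.3 kcal/mol at B3LYP-D3(BJ)/def2-TZVP, 24.3 kcal/mol at ωB97X-D/def2-TZVP and 23.6 kcal/mol at ωB97M-V/def2-TZVP. Starting from the level that supplied the geometries, going from B3LYP-D3(BJ)/def2-SVP to B3LYP-D3(BJ)/6-31G(d)//B3LYP-D3(BJ)/def2-SVP, in electronic energy in the gas phase, lowers the barrier, counted from the reactant at its lowest located minimum, by 2.0 kcal/mol. On the same comparison, going from B3LYP-D3(BJ)/def2-SVP to B3LYP-D3(BJ)/def2-TZVP//B3LYP-D3(BJ)/def2-SVP, in electronic energy in the gas phase, moves the barrier, counted from the reactant at its lowest located minimum, by 0.9 kcal/mol: the two values count as about the same. With a change of functional, going from B3LYP-D3(BJ)/def2-SVP to ωB97X-D/def2-TZVP//B3LYP-D3(BJ)/def2-SVP, in electronic energy in the gas phase, raises the barrier, counted from the reactant at its lowest located minimum, by 5.9 kcal/mol.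

Solvent comes last: the barrier, counted from the reactant at its lowest located minimum, moves by 0.4 kcal/mol on the way from the gas phase into a conductor-like polarizable continuum model of acetonitrile, at B3LYP-D3(BJ)/def2-SVP, in electronic energy: the two values count as about the same. With a second model of that solvent, the barrier, counted from the reactant at its lowest located minimum, moves by 0.5 kcal/mol on the way from the gas phase into the SMD (solvation model based on density) continuum model of acetonitrile, at B3LYP-D3(BJ)/def2-SVP, in electronic energy: the two values count as about the same. Changing the solvent, the barrier, counted from the reactant at its lowest located minimum, moves by 0.2 kcal/mol on the way from the gas phase into a conductor-like polarizable continuum model of toluene, at B3LYP-D3(BJ)/def2-SVP, in electronic energy: the two values count as about the same. With its second model, the barrier, counted from the reactant at its lowest located minimum, moves by 0.1 kcal/mol on the way from the gas phase into the SMD (solvation model based on density) continuum model of toluene, at B3LYP-D3(BJ)/def2-SVP, in electronic energy: the two values count as about the same.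

Now for where the step leads. The path ends in a -40.8 kcal/mol reaction energy in electronic energy between the minima at the two ends of the path at ωB97M-V/def2-TZVP//B3LYP-D3(BJ)/def2-SVP in the gas phase. The calculation also holds a -42.2 kcal/mol reaction energy in electronic energy between the minima at the two ends of the path at B3LYP-D3(BJ)/def2-SVP in the gas phase. The step closes with a -42.2 kcal/mol reaction energy in electronic energy between the reactant and the product, each at its lowest located minimum at ωB97M-V/def2-TZVP//B3LYP-D3(BJ)/def2-SVP in the gas phase. The blind forecast of -15.0 kcal/mol for the reaction energy in electronic energy between the reactant and the product, each at its lowest located minimum at ωB97M-V/def2-TZVP//B3LYP-D3(BJ)/def2-SVP in the gas phase proved 27.2 kcal/mol too high.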